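Let us start with what we have drawn on the board: `CC(C)(Br)[C:6]#[CH:3].C[S:5][OH:8]>>CC(C)(Br)/[CH:6]=[CH:3]/[S@@:5](C)=[O:8]`. On the alkyne, C3 is the terminal carbon and carries one hydrogen, while C6 carries a tertiary carbon that bears two methyl groups and a bromine. On the partner, S5 bears a methyl group and O8, and O8 bears H8. Reading across the arrow, C3-S5 forms, C6-H8 forms and O8-H8 breaks, while C6-C3 is drawn triple on the left and double on the right, and S5-O8 goes from single to double. So the sulfur goes to the terminal carbon, the hydrogen travels from oxygen to the internal carbon, and the oxygen stays on sulfur. The step drawn here, read from left to right, is a syn addition of a sulfenic acid to an alkyne over five centres, giving the vinyl sulfoxide.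

How high is the saddle point that links these two sides? And when we say "the barrier", which number do we mean, and how far does it move when we change the kind of energy or the level of theory?

We need a convention on the board: unless the sentence names something else, read every energy as electronic energy at ωB97M-V/def2-TZVP on geometries from B3LYP-D3(BJ)/def2-SVP in the gas phase and every barrier as measured from the separated molecules. On that footing, the saddle point stands at a barrier of 12.0 kcal/mol in electronic energy above the separated molecules at ωB97M-V/def2-TZVP//B3LYP-D3(BJ)/def2-SVP in the gas phase.

Now we walk through the kinds of energy, starting from this bare electronic entry. With zero-point energy included, we write a barrier of 11.3 kcal/mol in electronic energy with zero-point energy above the separated molecules at ωB97M-V/def2-TZVP//B3LYP-D3(BJ)/def2-SVP in the gas phase. Going from electronic energy to electronic energy with zero-point energy at B3LYP-D3(BJ)/def2-SVP in the gas phase moves the barrier, counted from the separated molecules, by 0.7 kcal/mol: the two values count as about the same. Enthalpy is the next column, with a barrier of 10.7 kcal/mol in enthalpy above the separated molecules at ωB97M-V/def2-TZVP//B3LYP-D3(BJ)/def2-SVP in the gas phase. Going from electronic energy to enthalpy at B3LYP-D3(BJ)/def2-SVP in the gas phase lowers the barrier, counted from the separated molecules, by 1.3 kcal/mol.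

The free energy of activation is the difference in Gibbs free energy between the transition state and the reactants, the quantity that enters the rate constant in transition state theory. For our saddle point we have a barrier of 23.5 kcal/mol in free energy (harmonic, 1 atm) above the separated molecules at ωB97M-V/def2-TZVP//B3LYP-D3(BJ)/def2-SVP in the gas phase. Going from electronic energy to free energy (harmonic, 1 atm) at B3LYP-D3(BJ)/def2-SVP in the gas phase raises the barrier, counted from the separated molecules, by 11.5 kcal/mol. Next we give the low modes their own treatment, and we write a barrier of 24.3 kcal/mol in free energy (low modes after Grimme, 1 atm) above the separated molecules at ωB97M-V/def2-TZVP//B3LYP-D3(BJ)/def2-SVP in the gas phase. The standard state is the last thing we change in this walk. The harmonic column now carries a barrier of 21.6 kcal/mol in free energy (harmonic, 1 M) above the separated molecules at ωB97M-V/def2-TZVP//B3LYP-D3(BJ)/def2-SVP in the gas phase. The column with the treated low modes carries a barrier of 22.4 kcal/mol in free energy (low modes after Grimme, 1 M) above the separated molecules at ωB97M-V/def2-TZVP//B3LYP-D3(BJ)/def2-SVP in the gas phase.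

Now we hold the geometries still and change the level of theory. With the saddle point and the minima on both sides kept as optimised at B3LYP-D3(BJ)/def2-SVP, the barrier in electronic energy above the separated molecules in the gas phase comes to 6.7 kcal/mol at B3LYP-D3(BJ)/def2-SVP, 11.7 kcal/mol at M06-2X/6-31G(d), 3.9 kcal/mol at PBE0-D3(BJ)/def2-SVP and 12.0 kcal/mol at ωB97M-V/def2-TZVP. Two of these entries can also be written as shifts against the level that produced the geometries. Set against B3LYP-D3(BJ)/def2-SVP, M06-2X/6-31G(d)//B3LYP-D3(BJ)/def2-SVP raises the barrier, counted from the separated molecules, by 5.0 kcal/mol; both barriers are in electronic energy in the gas phase. Set against B3LYP-D3(BJ)/def2-SVP, PBE0-D3(BJ)/def2-SVP//B3LYP-D3(BJ)/def2-SVP lowers the barrier, counted from the separated molecules, by 2.8 kcal/mol; both barriers are in electronic energy in the gas phase.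

Where does the step lead? The step ends with a reaction energy of -17.9 kcal/mol in electronic energy between the minima at the two ends of the path at B3LYP-D3(BJ)/def2-SVP in the gas phase. The same step carries a reaction energy of -26.8 kcal/mol in electronic energy between the minima at the two ends of the path at ωB97M-V/def2-TZVP//B3LYP-D3(BJ)/def2-SVP in the gas phase.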